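As drawn, `FC(F)(F)/[CH:6]=[CH:9]/[CH:5]=[CH2:3]` carries the trifluoromethyl group on C6, at one end of the chain C6-C9-C5-C3, and its other end, C3, is an unsubstituted methylene end. In `N#Cc1cccc([CH:7]=[O:4])c1`, C7 bears a hydrogen, the oxygen O4 and a benzene ring, and that ring also carries a cyano group. Two new bonds must join the two molecules into a ring of six atoms, and there are two ways to connect them. On the meta paths C3-C7 and C6-O4 form, as in `FC(F)(F)/[CH:6]=[CH:9]/[CH:5]=[CH2:3].N#Cc1cccc([CH:7]=[O:4])c1>>N#Cc1cccc([C@@H:7]2[CH2:3][CH:5]=[CH:9][C@H:6](C(F)(F)F)[O:4]2)c1`. On the ortho paths C6-C7 and C3-O4 form, as in `FC(F)(F)/[CH:6]=[CH:9]/[CH:5]=[CH2:3].N#Cc1cccc([CH:7]=[O:4])c1>>N#Cc1cccc([C@@H:7]2[C@H:6](C(F)(F)F)[CH:9]=[CH:5][CH2:3][O:4]2)c1`. On every path C7-O4 and C3-C5 drop to single bonds, C9-C6 drops to a single bond and C5-C9 rises to a double bond. Each connection exists as an endo and an exo path: exo meta leads to `N#Cc1cccc([C@@H]2CC=C[C@@H](C(F)(F)F)O2)c1` and exo ortho to `N#Cc1cccc([C@@H]2OCC=C[C@H]2C(F)(F)F)c1`.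

From the structures the forecaster reasoned that the trifluoromethyl group would pull electron density from C6. It reasoned that C3 would then be the diene end best able to donate to C7, but this premise is probably mistaken, since the trifluoromethyl group tends to make that far end the more electrophilic one. The forecaster argued that the ortho paths would, on that premise, ask C7 to bond to a deactivated C6 and would set the aryl and trifluoromethyl groups side by side. The ortho barriers should therefore lie above the meta ones. The forecaster judged that endo meta would gain contact between the aryl ring and the forming pi system and would sit below exo meta. In the ortho pair the forecaster expected that the cis and adjacent groups of the endo path would put it above the exo path.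

The level is ωB97M-V/def2-TZVP//B3LYP-D3(BJ)/def2-SVP in the gas phase, the energies are given in electronic energy and a barrier is counted from the separated molecules, unless something else is named. As to the sequence of the four barriers, the blind forecast that the barriers would rise in the order the endo meta path, the exo meta path, the exo ortho path and the endo ortho path does not hold: in rising order of the barrier in electronic energy above the separated molecules at ωB97M-V/def2-TZVP//B3LYP-D3(BJ)/def2-SVP in the gas phase: the endo ortho path, 23.3 kcal/mol; the endo meta path, 25.6 kcal/mol; the exo ortho path, 26.7 kcal/mol; the exo meta path, 27.8 kcal/mol.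

The saddle points come next, and on all four paths the reacting atoms form a ring of six atoms there. By bond order is meant the Wiberg bond order in the IAO basis, at B3LYP-D3(BJ)/def2-SVP. The transition state is central in all four paths. The endo meta structure shows lengths of 2.08 Å for C3-C7 and 1.95 Å for C6-O4 at the transition state of the endo meta path, with a synchronicity of 0.96 at the transition state of the endo meta path. There, on average the two forming bonds stand at 44% of their change in bond order at the transition state of the endo meta path. At the transition state of the endo meta path, C3-C7 and C6-O4 are about equally far along. For the endo ortho path the optimised structure has lengths of 2.15 Å for C6-C7 and 1.89 Å for C3-O4 at the transition state of the endo ortho path, with a synchronicity of 0.95 at the transition state of the endo ortho path. At the transition state of the endo ortho path, C3-O4 and C6-C7 are about equally far along. The exo meta structure shows lengths of 2.13 Å for C3-C7 and 1.93 Å for C6-O4 at the transition state of the exo meta path, with a synchronicity of 0.99 at the transition state of the exo meta path. C3-C7 and C6-O4 are about equally far along at the transition state of the exo meta path. The exo ortho structure has lengths of 2.22 Å for C6-C7 and 1.87 Å for C3-O4 at the transition state of the exo ortho path, with a synchronicity of 0.91 at the transition state of the exo ortho path.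

Of the two endo paths, the endo ortho path is favoured over the endo meta path, of the paths computed. In energy, the barrier in electronic energy above the separated molecules at ωB97M-V/def2-TZVP//B3LYP-D3(BJ)/def2-SVP in the gas phase of the endo ortho path lies 2.3 kcal/mol below that of the endo meta path. Against the exo ortho path, the barrier in electronic energy above the separated molecules at ωB97M-V/def2-TZVP//B3LYP-D3(BJ)/def2-SVP in the gas phase of the endo ortho path lies 3.4 kcal/mol below that of the exo ortho path. Against the exo meta path, the barrier in electronic energy above the separated molecules at ωB97M-V/def2-TZVP//B3LYP-D3(BJ)/def2-SVP in the gas phase of the endo ortho path lies 4.5 kcal/mol below that of the exo meta path. Across the series the calculation finds a range of 4.5 kcal/mol between the lowest and the highest value of the barrier in electronic energy above the separated molecules at ωB97M-V/def2-TZVP//B3LYP-D3(BJ)/def2-SVP in the gas phase in the series.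

For the step as a whole, the calculation gives a reaction energy on the endo meta path of -25.5 kcal/mol in electronic energy between the separate, relaxed molecules of the two sides at ωB97M-V/def2-TZVP//B3LYP-D3(BJ)/def2-SVP in the gas phase. Next comes a reaction energy on the endo ortho path of -24.2 kcal/mol in electronic energy between the separate, relaxed molecules of the two sides at ωB97M-V/def2-TZVP//B3LYP-D3(BJ)/def2-SVP in the gas phase. Then comes a reaction energy on the exo meta path of -25.7 kcal/mol in electronic energy between the separate, relaxed molecules of the two sides at ωB97M-V/def2-TZVP//B3LYP-D3(BJ)/def2-SVP in the gas phase, and beside it stands a reaction energy on the exo ortho path of -24.9 kcal/mol in electronic energy between the separate, relaxed molecules of the two sides at ωB97M-V/def2-TZVP//B3LYP-D3(BJ)/def2-SVP in the gas phase.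

A second set of barriers completes the series. It opens with a barrier of 19.9 kcal/mol in electronic energy above the separated molecules at B3LYP-D3(BJ)/def2-SVP in the gas phase on the endo meta path. Next comes a barrier of 16.9 kcal/mol in electronic energy above the separated molecules at B3LYP-D3(BJ)/def2-SVP in the gas phase on the endo ortho path. Then comes a barrier of 21.8 kcal/mol in electronic energy above the separated molecules at B3LYP-D3(BJ)/def2-SVP in the gas phase on the exo meta path. The set ends with a barrier of 20.0 kcal/mol in electronic energy above the separated molecules at B3LYP-D3(BJ)/def2-SVP in the gas phase on the exo ortho path.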